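`CC[C:1](CC)([CH2:7]C#N)[S@@:2](C)=[O:6]`

Three bonds have to be made or broken, H7-O6, H7-C7 and C1-S2, and they belong to this step: `CC[C:1](CC)([CH2:7]C#N)[S@@:2](C)=[O:6]>>CC[C:1](CC)=[CH:7]C#N.C[S:2][OH:6]`. The step drawn here, read from left to right, is a sulfoxide syn elimination. The reactant is a sulfoxide whose sulfur, S2, carries a methyl group, the oxygen O6 and the carbon C1, and S2 is drawn with a defined configuration. C1 bears no hydrogen: its four neighbours are S2, C7 and two ethyl groups. C7 is a methylene carbon, joined to C1 and to a cyano group, and one of its two hydrogens is H7. Read from the oxygen, the reacting atoms form an unbranched chain: O6, S2, C1, C7, H7. The two ends of that chain are joined as H7-O6 forms. H7-C7 breaks, C1-S2 breaks, S2-O6 drops to a single bond, and C7-C1 rises to a double bond. One molecule gives two. In the nitrile, C1 now bears the double bond to C7, and C7 bears one hydrogen. In methanesulfenic acid, S2 keeps its bond to O6, which now bears the former H7. One level throughout, B3LYP-D3(BJ)/def2-SVP, gas phase, geometries and harmonic frequencies included; in this class one molecule passes through the saddle point; each barrier is taken from the reactant at its lowest located minimum. No vibration is ever at rest; what all of them keep at absolute zero is the zero-point energy, and its change enters the barrier. This step's correction, -3.8 kcal/mol, is the barrier with zero-point energy, 12.1 kcal/mol, less the electronic barrier, 15.9 kcal/mol. The median of the corrections over 127 counted steps of this class is -3.9 kcal/mol; between -4.3 kcal/mol and -3.6 kcal/mol lie four of five; the step told here lies inside that range. For a further step of the class: its electronic barrier less 3.9 kcal/mol, margin 0.4 kcal/mol: enough in at least four of five counted steps. 15.9 kcal/mol less 3.9 kcal/mol leaves 12.0 kcal/mol; computed: 12.1 kcal/mol; the gap, 0.1 kcal/mol, lies inside the margin. B3LYP-D3(BJ)/def2-SVP puts this step's electronic barrier too low: on the same geometries ωB97M-V/def2-TZVP gives 25.9 kcal/mol.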